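Question: for the step `CC(C)[C:4]1=[CH:7][CH2:1][S:2](=O)(=O)[C@H:5]1C>>CC(C)/[C:4]([CH:7]=[CH2:1])=[CH:5]\C.O=[S:2]=O`, which bonds change, how high is the barrier, and where on the path does the transition state lie?

Answer: C5 carries a methyl group and is joined to C4, which bears the isopropyl group. C1 is a methylene with no substituent. S2 carries two oxygen atoms and is bonded to both C1 and C5. C7 bears one hydrogen and is double-bonded to C4. The reactant is a five-membered ring. On the right of the arrow stand a diene and sulfur dioxide.

Reading the two sides against each other, C1-S2 and C5-S2 break, so two bonds break and none forms. C1-C7 rises to a double bond and C4-C5 rises to a double bond, while C7-C4 drops to a single bond. The step drawn here, read from left to right, is a cheletropic loss of sulfur dioxide from a 3-sulfolene to a diene.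

The two bonds to sulfur differ in what stands on their carbon atoms. The forecaster reasoned that stretching C5-S2 would build radical or cationic character on a secondary carbon with a methyl group. Stretching C1-S2 should give only a primary centre. The forecaster also thought that stretching C5-S2 should relieve the pressure between the methyl group on C5 and the isopropyl group on C4. C5-S2 was therefore expected to change first, with C1-S2 following. The forecaster pictured the diene forming in the same motion with no intermediate, so the path should run in one stage. Losing two carbon-sulfur bonds to free a small molecule was thought to cost electronic energy even with the conjugation that the diene gains. The forecaster concluded that the transition state should be late, with both bonds stretched and the diene geometry largely established. The forecaster thought the substituents should lower the barrier somewhat against the parent ring, and it inferred a figure for the climb from all this.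

Now the path, followed from the reactant end. What follows is electronic energy at B3LYP-D3(BJ)/def2-SVP in the gas phase wherever nothing else is named, with each barrier counted from the minimum at the reactant end of the path. By bond order is meant the Wiberg bond order in the IAO basis, by charge the IAO charge. What there is to read in the molecule along this stretch is the state of the two bonds to sulfur, so the place to begin is their lengths and bond orders. At 2% of the stretch of the path in which the bonds change the electronic energy at B3LYP-D3(BJ)/def2-SVP in the gas phase is 5.5 kcal/mol above the minimum at the reactant end of the path, with C1-S2 at 1.87 Å (bond order 0.71), C5-S2 at 1.88 Å (0.69).

Where does the transition state lie? The transition state comes at 48% of the stretch of the path in which the bonds change. The blind forecast that the transition state would be late does not hold: judged by how far the bond changes have come, the transition state is central.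

How high is the climb to it? The climb comes out as an 18.5 kcal/mol barrier in electronic energy above the minimum at the reactant end of the path at B3LYP-D3(BJ)/def2-SVP in the gas phase. Beside it stands a 32.6 kcal/mol barrier in electronic energy above the minimum at the reactant end of the path at ωB97M-V/def2-TZVP//B3LYP-D3(BJ)/def2-SVP in the gas phase. For the value itself, the blind forecast of 36.0 kcal/mol for the barrier in electronic energy above the minimum at the reactant end of the path at B3LYP-D3(BJ)/def2-SVP in the gas phase was 17.5 kcal/mol too high.

Now the shape of the profile. The blind forecast that the path would run in one stage holds: the path has a single stage.

Do the two bonds to sulfur change together or one after the other? C1-S2 reaches half of its change at 41% of the stretch of the path in which the bonds change, and C5-S2 reaches half of its change at 51% of that stretch. The blind forecast that C5-S2 would change before C1-S2 along the path has the numbers leaning against it: they put C1-S2 ahead, though not by enough on every measure for a firm call.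

Now the two bonds to sulfur once more, at the point beside the transition state, to be set against the distances and bond orders given for the start of the stretch. At 49% of the stretch of the path in which the bonds change the electronic energy at B3LYP-D3(BJ)/def2-SVP in the gas phase is 18.5 kcal/mol above the minimum at the reactant end of the path, with C1-S2 at 2.43 Å (bond order 0.29), C5-S2 at 2.19 Å (0.40). At 49% of that stretch the path is not yet at its end: the energy there lies 17.2 kcal/mol above the minimum at the product end of the path. The calculation gives a 1.3 kcal/mol reaction energy in electronic energy between the minima at the two ends of the path at B3LYP-D3(BJ)/def2-SVP in the gas phase. On the same geometries the more reliable ωB97M-V/def2-TZVP gives this step a reaction energy of +14.7 kcal/mol.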